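As drawn, the reaction is `C=[CH:7][N:3](N)C[CH:6]=[C:4](O)O>>C=[CH:7][C:4](O)(O)[C@H:6]1C[N:3]1N`. In this step, as in every member of its class, a carbon-carbon bond forms, a carbon-nitrogen bond forms, a carbon-nitrogen bond breaks and a carbon-carbon double bond becomes a single bond; the members are steps that start from one molecule, all from two public data sets and recomputed here. In the steps of one class the same bonds change and the same ones share an atom; the members have at most 10 non-hydrogen atoms. The reactant is an open chain in which N3 carries three substituents: an amino group, a vinyl group attached through C7, and a methylene carbon that links it to C6. C7 bears one hydrogen and is doubly bonded to a terminal methylene carbon. C6 bears one hydrogen and is doubly bonded to C4, and C4 carries two hydroxyl groups, which puts both oxygens on one end of that double bond. N3 and C6 stand two bonds apart, joined through the methylene carbon. C4 and C7 stand four bonds apart, through C6, the methylene carbon and N3. Two bonds form, N3-C6 and C4-C7; N3-C7 breaks; C4-C6 drops to a single bond. New in the product `C=[CH:7][C:4](O)(O)[C@H:6]1C[N:3]1N` is a ring of three atoms: N3, C6 and the methylene carbon. N3 now bears the amino group and two ring bonds. C6, a stereocentre, bears one hydrogen and C4 besides its two ring bonds. C4 bears two hydroxyl groups, the vinyl group and C6. In this class one molecule passes through the saddle point; its barriers here are measured from the minimum at the reactant end of the path, at B3LYP-D3(BJ)/def2-SVP, gas phase, on that level's own geometries and harmonic frequencies. Zero-point energy is what a molecule's vibrations keep at absolute zero; a barrier takes in its change from starting point to saddle point. This step has an electronic barrier of 78.1 kcal/mol; with zero-point energy it stands at 75.6 kcal/mol: a correction of -2.5 kcal/mol. Counted over 180 of the class's steps, the correction has a median of -2.0 kcal/mol; the middle four fifths reach from -3.8 kcal/mol to -1.2 kcal/mol; the step told here lies inside that range. With 2.0 kcal/mol taken off, the electronic barrier met the barrier with zero-point energy within 1.8 kcal/mol in at least four of five counted steps; the same serves for a further step of the class. 78.1 kcal/mol less 2.0 kcal/mol leaves 76.1 kcal/mol; computed: 75.6 kcal/mol; the gap, 0.5 kcal/mol, lies inside the margin.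

How often such an estimate holds was counted on some computed cases of the class; for further cases it may hold less often.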